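For the reaction `CC[CH:7]=[C:3]=O.CCO[CH:5]=[CH2:6]>>CCO[C@@H:5]1[C@H:7](CC)[C:3](=O)[CH2:6]1`, which bonds change between the labelled atoms, and how high is the barrier?

The ketene `CC[CH:7]=[C:3]=O` has a chain of three atoms, C7, C3 and oxygen, joined by two double bonds. C7 bears an ethyl group and one hydrogen. C3 bears no hydrogen, and its two double bonds go to C7 and to the oxygen. The alkene `[CH2:6]=[CH:5]OCC` has its double bond between C5 and C6. C5 bears an ethoxy group, bound through its oxygen, and one hydrogen. C6 is a methylene end with two hydrogens. As drawn, from left to right, this step is a [2+2] cycloaddition of a ketene with an alkene to a cyclobutanone.

Two bonds form, both between the two molecules. C7-C5 forms and joins the ketene carbon that bears the ethyl group to the alkene carbon that bears the ethoxy group. C3-C6 forms and joins the ketene carbon that bears the oxygen to the methylene end. C7-C3 drops to a single bond, and C6-C5 drops to a single bond. No bond breaks in the step as drawn. The carbon-oxygen double bond at C3, the ethyl group and the ethoxy group stand unchanged on both sides of the arrow.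

The drawn product holds one new ring of four carbons, running C5, C7, C3, C6 and back to C5. In it, C5 bears the ethoxy group and one hydrogen, C7 bears the ethyl group and one hydrogen, C3 is the ring's ketone carbon, and C6 is a ring methylene. The ethoxy and ethyl groups stand on neighbouring ring carbons, and C5 and C7 are stereocentres, each drawn with a defined configuration.

B3LYP-D3(BJ)/def2-SVP for energies, geometries and harmonic frequencies alike, ideal gases at 298.15 K and 1 atm each; in this class two molecules meet at the saddle point, and barriers count from the separated molecules. The Gibbs free energy of activation is the electronic barrier plus the changes in zero-point energy and thermal enthalpy, plus the entropy term, which is minus the temperature times the change in entropy. 13.2 kcal/mol in electronic energy, 26.0 kcal/mol in free energy: a correction of +12.8 kcal/mol. By itself the entropy term is +12.0 kcal/mol: two molecules that moved freely are one unit at the saddle point, and that motion is now vibration. 86 reactions counted for the class: a median correction of +14.1 kcal/mol, four in five between +12.9 kcal/mol and +14.9 kcal/mol; here it lies under that range. A margin of 1.2 kcal/mol around the electronic barrier plus 14.1 kcal/mol took in at least four in five of these reactions: keep it for a further reaction. Here: 13.2 kcal/mol plus 14.1 kcal/mol makes 27.3 kcal/mol, against 26.0 kcal/mol computed: 1.3 kcal/mol apart, outside the margin.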